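Before anything else, one has to know the step itself: `[H]/N=[C:8](\C)[C:9](C)(C)[C:7](=O)[NH2:5]>>C[C:9](C)=[C:7]=O.[H]/N=[C:8](\C)[NH2:5]`. On seeing these structures the forecaster thought of a four-center fragmentation. What can be read off the drawing? C7 carries the carbonyl oxygen and N5, C9 carries two methyl groups and joins C7 to C8, and C8 carries a methyl group and the imine nitrogen. In the products C8-N5 is a new bond, C9-C8 and C7-N5 are lost, and C9-C7 gains double-bond character. N5, C7, C9 and C8 are the reacting atoms, and at the transition state they form a ring of four atoms.

The forecaster reasoned that four-center rearrangements would suit a concerted path poorly since the orbitals would overlap badly, and it expected that to push the barrier up. The forecaster judged that the substituents would help only in part. It argued that the two methyl groups on C9 would stabilise the developing ketene carbon. It reasoned that C8 would be electrophilic enough to accept the nitrogen. It thought that the imine nitrogen and the methyl group on C8 would stabilise the incipient amidine. The forecaster reasoned that N5 leaving C7 would cost the amide its stabilisation and that the same cost would make N5 a weak nucleophile. It concluded that a ketene and an amidine should be less stable than the starting molecule, so the step should be endothermic and the transition state should be late. It expected C7-N5 to stretch beyond a normal amide bond, and it expected C9-C8 to stretch the most.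

What has to be known now is how high the saddle point stands, and that question needs a convention. Here it is: unless something else is named, an energy here is an electronic energy at ωB97M-V/def2-TZVP on geometries from B3LYP-D3(BJ)/def2-SVP in the gas phase, and a barrier is counted from the minimum at the reactant end of the path. Does the height depend on the functional chosen? On the geometries optimised at B3LYP-D3(BJ)/def2-SVP, the saddle point's and those of the minima on both sides, the barrier in electronic energy above the minimum at the reactant end of the path in the gas phase comes to 75.4 kcal/mol at B3LYP-D3(BJ)/def2-SVP, 75.2 kcal/mol at M06-2X/def2-TZVP and 75.8 kcal/mol at ωB97M-V/def2-TZVP. The blind forecast of 48.0 kcal/mol for the barrier in electronic energy above the minimum at the reactant end of the path at ωB97M-V/def2-TZVP//B3LYP-D3(BJ)/def2-SVP in the gas phase came out 27.8 kcal/mol too low.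

The next thing to ask is what the saddle point looks like, one bond at a time. How far does the nitrogen stand from the carbonyl carbon? The optimised structures have C7-N5 at 1.36 Å at the reactant end of the path and C7-N5 at 1.53 Å at the transition state. The forecast of 1.85 Å for C7-N5 came out 0.32 Å too long.

The same question goes to the bond between the two carbons that part company. The calculation has C9-C8 at 1.54 Å at the reactant end of the path and C9-C8 at 1.94 Å at the transition state. The forecast of 2.15 Å for C9-C8 came out 0.21 Å too long.

And the new bond, what distance does it span? The computed path passes through C8-N5 at 1.67 Å and then comes to C8-N5 at 1.38 Å at the product end of the path.

Distances alone say nothing about electrons, so bond orders and charges come next. The bond orders are of Wiberg's kind, in the IAO basis and the charges are IAO charges, at B3LYP-D3(BJ)/def2-SVP. Where does the charge sit on the migrating atom? The calculation assigns -0.49 e on N5 at the reactant end of the path and -0.34 e on N5 at the transition state. The carbon that receives the nitrogen has 0.20 e on C8 at the reactant end of the path and 0.26 e on C8 at the transition state. The quaternary carbon has -0.02 e on C9 at the reactant end of the path and -0.11 e on C9 at the transition state. The carbonyl carbon has 0.43 e on C7 at the reactant end of the path and 0.42 e on C7 at the transition state.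

What bonding remains at the saddle point? The ring holds a bond order of 0.65 for C8-N5, a bond order of 0.51 for C9-C8 and a bond order of 0.81 for C7-N5. Its fourth side has a bond order of 1.10 for C9-C7.

Does anything separate the events along the path? Along the path the bonds change in one stage, and along the path C8-N5 changes before C7-N5. One figure remains to be had for the whole ring, and it is a synchronicity of 0.89 at the transition state.

Last comes the question of position on the path. C8-N5 has made 55% of its change in bond order at the transition state, C9-C8 has made 46% of its change in bond order, and C7-N5 has made 35% of its change in bond order. On average the three forming and breaking bonds stand at 46% of their change in bond order. The blind forecast that the transition state would be late does not hold: this is a central transition state.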